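First job in these notes is to pin down which bonds change, and the drawing gives that straight away: `[Pd:1]([Cl:2])(<-[C:5]1N(C(C)=C(N1C)C)C)[CH2:4][CH2:6]c1cc2c(c(C(O)=O)cn(c2nc1N1CCCC1)CC)=O>>[PdH:1]<-1(<-[C:5]2N(C(C)=C(N2C)C)C)(<-[CH2:4]=[CH:6]1c1cc2c(n(CC)cc(C(=O)O)c2=O)nc1N1CCCC1)[Cl:2]` By the drawing, Pd1-H6 forms, and C6-H6 breaks; C6 joins Pd1 as part of the bound alkene. The drawing shows a beta-hydride elimination at palladium. What sits on the metal before anything moves? In the starting complex Pd1 holds a tetramethyl imidazolylidene carbene and chloride. The alkyl arm runs from Pd1 through C4 to C6, and C6 carries two fused six-membered rings that bear a pyrrolidine, an ethyl group on the ring nitrogen, a ketone and a carboxylic acid. The drawing leaves it out, but at the start H6 and C6 are already held by Pd1, an agostic contact. The neural network potential OrbMol v2 provided both geometries and energies.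

The forecaster worked blind, with the drawing, the kind of step and a note on the starting form, and no number. It reasoned that the start was already well along the path, with H6 leaning side-on against Pd1, so that no site had to open and nothing had to rotate, leaving only a short slide of H6 from C6 to the metal. It judged the carbene C5 opposite alkyl C4 a poor pairing of two strong donors, one that weakened the Pd1-C4 bond and left the start high in energy, and it thought that turning C4 into one end of a bound alkene, which accepts back-donation, relieved that strain. It reckoned that H6 arrived opposite chloride, a weak donor that left room for a strong metal-hydride bond. It also thought the electron-rich heteroaryl ring on C6, helped by the neighbouring pyrrolidine donor, stabilised developing alkene character and positive charge at C6, though the bulk of the pyrrolidine twisted the ring somewhat. From all this it expected a small barrier and a product only slightly above the start, with a carbon-hydrogen bond and a metal-carbon bond traded for a metal-hydride bond and a held alkene. It pictured the saddle point as late, with Pd1-H6 almost a full hydride bond and C6-H6 well stretched.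

Now the calculation, and the moving hydrogen goes first. C6-H6 passes from 1.21 Å at the outset to 1.63 Å at the top. The guess for C6-H6 at the saddle, 1.50 Å, lay 0.13 Å too short. Pd1-H6 is 1.57 Å at the top and 1.53 Å at the finish. On Pd1-H6 in the transition state the forecaster said 1.60 Å, which is 0.03 Å too long. Next comes the carbon frame, then the rest of the metal's grip, taken one entry at a time. Pd1-C6 runs from 2.25 Å at the outset to 2.22 Å at the top. At the top Pd1-C4 is 2.11 Å; it is 2.02 Å at the outset and 2.25 Å at the finish. C4-C6 passes from 1.49 Å through 1.41 Å at the top to 1.36 Å. Pd1-C5 is 2.10 Å at the outset, 2.05 Å at the top and 2.00 Å at the finish. Pd1-Cl2 is 2.37 Å at the top, against 2.31 Å at the outset and 2.44 Å at the finish. The angle C4-Pd1-Cl2 goes from 98° at the outset to 95° at the top and to 90° at the finish. On Pd1, C4 lies opposite C5 at the start and the former H6 opposite Cl2 at the end, and no rearranged form was examined.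

On to the energies, with the margin notes written down before the values. OrbMol v2 approximates ωB97M-V/def2-TZVPD, and a small network trained at this level on like steps corrected the electronic energies. Electronic energies include no zero-point energy, and a hydrogen moves in this step. Values are gas-phase electronic energy, measured from the first minimum. The surface has a saddle point 1.6 kcal/mol above the start. The barrier is that of a single initial conformer. On the barrier the forecaster named 4.5 kcal/mol, which is 2.9 kcal/mol too high. The second minimum sits 10.5 kcal/mol below the first. On the end minus the start the forecaster named 2.5 kcal/mol, which is 13.0 kcal/mol too high. One barrier of the step, forward or back, lies near the method's error.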